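`C[CH:9]=[C:5]=O.CCO[CH:1]=[CH2:4]`

I start with the bonds. C9-C1 forms. C5-C4 forms. Those are the two new links between the partners, and they turn two open chains into a ring. Two existing bonds pay for this. C9-C5 drops to a single bond. C4-C1 drops to a single bond.

Now the molecules themselves. One partner is `C[CH:9]=[C:5]=O`. In it C9 carries a methyl group and is doubly bonded to C5, and C5 is doubly bonded to oxygen as well. The other partner is `CCO[CH:1]=[CH2:4]`. In it C1 carries the ethoxy group and C4 is the bare methylene end. The product is `CCO[C@H:1]1[C@H:9](C)[C:5](=O)[CH2:4]1`. I trace its ring atom by atom: C1, C9, C5, C4, and back to C1. That makes a ring of four carbons. The carbonyl group stays on C5, the methyl group stays on C9, the ethoxy group stays on C1.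

I write my questions down. Do the two new bonds close as a pair, or one and then the other? Where on the path does the transition state lie? How high is the barrier?

I need conventions in place for what comes next. For the bonding, the bond orders are of Wiberg's kind, in the IAO basis and the charges are IAO charges. For the energies, barriers are counted from the complex of the two partners; unless something else is named they are given in electronic energy, in the gas phase, at B3LYP-D3(BJ)/def2-SVP.

I walk the path from the reactant end. I look at the two gaps between the partners, the one at the methyl-bearing carbon and the one at the carbonyl carbon. In the calculation, 2% into the stretch of the path in which the bonds change, the electronic energy at B3LYP-D3(BJ)/def2-SVP in the gas phase stands at 6.9 kcal/mol above the complex of the two partners; C9-C1 is 2.96 Å long (bond order 0.01), C5-C4 is 2.46 Å long (0.10).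

That gives me a place to stand. I move on toward the product end and keep my eyes on the same two contacts. How do the two distances compare there, and what do the bond orders say? On the computed path, 75% into that stretch the energy stands at 7.9 kcal/mol; C9-C1 is 2.16 Å long (bond order 0.59), C5-C4 is 1.54 Å long (0.91).

Now the sequence question, which I asked at the start and want settled directly. On this, along the path C5-C4 changes before C9-C1.

Next, the position of the top. I want to place it on the same scale as the two points I have visited. The computed profile is clear on that: the transition state comes at 30% of the stretch of the path in which the bonds change.

Last, the height. From the path's own geometries the calculation gives a barrier in electronic energy above the complex of the two partners at B3LYP-D3(BJ)/def2-SVP in the gas phase that comes to 16.0 kcal/mol. I set the second level right beside it, on the same structures, and that yields a barrier in electronic energy above the complex of the two partners at ωB97M-V/def2-TZVP//B3LYP-D3(BJ)/def2-SVP in the gas phase that comes to 20.0 kcal/mol.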